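Which bonds between the labelled atoms have to be made, and which broken, in `CC[C:6](=[C:5]=[O:7])[C:2](C)=[O:1].CO[C:4]#[CH:10]>>CC[c:6]1[c:5](=[O:7])[c:4](OC)[cH:10][o:1][c:2]1C`?

As drawn, from left to right, this step is a [4+2] cycloaddition of an alpha-oxoketene with an alkyne to a 4H-pyran-4-one.

What does each molecule bring to the step? The oxoketene `CC[C:6](=[C:5]=[O:7])[C:2](C)=[O:1]` holds a chain of five atoms: O1 is double-bonded to C2, C2 is singly bonded to C6, C6 is double-bonded to C5, and C5 is double-bonded to O7. Beyond this chain, C2 bears a methyl group and C6 bears an ethyl group, while C5 bears nothing further. The alkyne `CO[C:4]#[CH:10]` has a triple bond between C10 and C4. C4 bears a methoxy group through its oxygen, and C10 bears a hydrogen.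

Which new bonds join the two molecules? Two bonds form. O1-C10 joins the oxygen of the acetyl group to the alkyne carbon that bears the hydrogen. C5-C4 joins the central ketene carbon to the alkyne carbon that bears the methoxy group.

What becomes of the bonds already present? As drawn, none of them breaks outright. O1-C2 drops to a single bond, and C6-C5 drops to a single bond. C2-C6 rises to a double bond. C10-C4, a triple bond in the alkyne, is a double bond in the product.

What is new in the product? The molecule `CC[c:6]1[c:5](=[O:7])[c:4](OC)[cH:10][o:1][c:2]1C` contains a six-membered ring of O1, C2, C6, C5, C4 and C10, closed by the two new bonds. O1 is now a ring oxygen between C2 and C10, and O7 is the carbonyl oxygen on the ring carbon C5.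

Electronic energies in the gas phase, barriers from the separated molecules; both levels on geometries from B3LYP-D3(BJ)/def2-SVP.

20.6 kcal/mol at B3LYP-D3(BJ)/def2-SVP, 24.6 kcal/mol at B3LYP-D3(BJ)/def2-TZVP: this step's barrier moves by +4.0 kcal/mol between the two.

For that change the class's median is +3.4 kcal/mol over 127 steps computed alike; eight of ten lie between +2.9 kcal/mol and +4.1 kcal/mol; this step lies inside that span.

In eight of ten or more of these steps the class's median, added to the barrier at B3LYP-D3(BJ)/def2-SVP, gave the barrier at B3LYP-D3(BJ)/def2-TZVP to within 0.7 kcal/mol: on a next step of the class computed alike allow for that much.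

This step's own sum, 24.0 kcal/mol, misses its barrier at B3LYP-D3(BJ)/def2-TZVP by 0.6 kcal/mol: within the allowance; without the median added the miss is 4.0 kcal/mol; this step is itself among the 127 steps counted.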